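`CC[C:6]#[N+:2][O-:9].CO[C:3]#[C:4]C`

Two bonds have to be made, C6-C4 and O9-C3, in the step we have on the board: `CC[C:6]#[N+:2][O-:9].CO[C:3]#[C:4]C>>CC[c:6]1[n:2][o:9][c:3](OC)[c:4]1C`. The step drawn here, read from left to right, is a 1,3-dipolar cycloaddition of a nitrile oxide to an alkyne.

Let us take the drawing slowly, one partner at a time. One partner is `CC[C:6]#[N+:2][O-:9]`. In it C6 carries the ethyl group and is joined by a triple bond to N2, N2 has the formal positive charge, and O9, bonded to N2, has the formal negative charge. The other partner is `CO[C:3]#[C:4]C`. Here C3 carries the methoxy group, C4 carries the methyl group, and a triple bond joins C3 to C4. We draw a line from C6 across to C4 and another from O9 across to C3, and a ring closes. On the right of the arrow that ring stands as `CC[c:6]1[n:2][o:9][c:3](OC)[c:4]1C`, with five atoms in it: C6, N2, O9, C3 and C4. The ethyl group stays on C6, the methyl group on C4 and the methoxy group on C3. Nothing drawn has to be broken: N2-O9, C6-N2 and C4-C3 stand in that ring as well, and we keep them in mind as we go.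

Before any height goes on the board, we agree on two conventions: here the level is B3LYP-D3(BJ)/def2-SVP in the gas phase, energies are told in electronic energy and a barrier is measured from the complex of the two partners, save where something else is named. Bond orders are Wiberg bond orders in the IAO basis and charges are IAO charges.

With that agreed, we can ask about the path itself. Where along it does the transition state lie? The transition state is reached at 19% of the stretch of the path in which the bonds change. Now we put our finger on C6-C4 and O9-C3. 19% of the way along the stretch of the path in which the bonds change, the electronic energy at B3LYP-D3(BJ)/def2-SVP in the gas phase lies 17.7 kcal/mol above the complex of the two partners; C6-C4 measures 2.23 Å (bond order 0.26), O9-C3 measures 2.52 Å (0.15).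

How high is the barrier? The calculation finds a 17.7 kcal/mol barrier above the complex of the two partners, in electronic energy at B3LYP-D3(BJ)/def2-SVP in the gas phase. Right beside it stands a 20.9 kcal/mol barrier above the complex of the two partners, in electronic energy at ωB97M-V/def2-TZVP//B3LYP-D3(BJ)/def2-SVP in the gas phase.

How much of their change in bond order have the two forming bonds made at the transition state? The two forming bonds have made 17% of their change in bond order at the transition state, on average: by that measure (under 40% early, over 60% late) it is early; where it lies on the way, in per cent of the stretch, is another measure.

We turn to the two forming bonds, one against the other. Do C6-C4 and O9-C3 change together or one after the other? Along the path O9-C3 lags behind C6-C4. We mark each bond on the stretch. C6-C4 reaches half of its change at 39% of the stretch of the path in which the bonds change, and O9-C3 reaches half of its change at 60% of that stretch. The path has a single stage.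

Then we go on along the board and read C6-C4 and O9-C3 once more. 98% of the way along the stretch of the path in which the bonds change, the electronic energy at B3LYP-D3(BJ)/def2-SVP in the gas phase lies 71.3 kcal/mol below the complex of the two partners; C6-C4 measures 1.47 Å (bond order 1.17), O9-C3 measures 1.45 Å (1.02). The path goes on beyond the point at 98% of that stretch: the energy there is still 10.7 kcal/mol above the minimum at the product end of the path. The calculation gives a reaction energy that comes to -82.0 kcal/mol between the minima at the two ends of the path, in electronic energy at B3LYP-D3(BJ)/def2-SVP in the gas phase.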